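Notes to self. The step as drawn: `C[CH:8]=[N+:4]=[N-:9].CC(=O)N[C:1](C)=[CH2:5]>>CC(=O)N[C@@:1]1(C)[N:9]=[N:4][C@@H:8](C)[CH2:5]1`. C8 carries a methyl group and a hydrogen and is bonded to N4, which is bonded to the terminal N9. On the other partner, C1 carries a methyl group and the acetamido nitrogen, and C5 is a bare methylene end.

As drawn, from left to right, this step is a 1,3-dipolar cycloaddition of a diazo compound to an alkene.

C8-C5 forms and N9-C1 forms, closing a ring with C1, N9, N4, C8 and C5 in it. C5-C1 drops to a single bond. C8-N4 drops to a single bond.

How hard should this be? The forecaster reasoned that C5 would be the nucleophilic end of the alkene and that N9 would be the electrophilic end of the diazo group. The forecaster argued that joining N9 to C1 and C8 to C5 would fight the polarization of both partners. The forecaster expected the two methyl-bearing ends to come near each other across the forming ring. It reasoned that the amide's conjugation with the alkene would be lost on the way to the transition state. The forecaster concluded that the barrier should stand above that of a simple unsubstituted diazo addition. For the product, the forecaster reasoned that turning two pi bonds into two sigma bonds should place it below the complex. It thought the lost conjugation and the new quaternary centre at C1 should temper that gain.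

Now for actual heights. Convention first: unless something else is named, an energy here is an electronic energy at ωB97M-V/def2-TZVP on geometries from B3LYP-D3(BJ)/def2-SVP in the gas phase and a barrier is counted from the complex of the two partners. The calculation finds a 20.2 kcal/mol barrier at ωB97M-V/def2-TZVP//B3LYP-D3(BJ)/def2-SVP in the gas phase, in electronic energy, above the complex of the two partners. As to that height, the blind forecast of 24.0 kcal/mol for the barrier in electronic energy above the complex of the two partners at ωB97M-V/def2-TZVP//B3LYP-D3(BJ)/def2-SVP in the gas phase turned out 3.8 kcal/mol too high.

Kinds of energy now, starting from that bare electronic value. Next up is a 20.8 kcal/mol barrier at ωB97M-V/def2-TZVP//B3LYP-D3(BJ)/def2-SVP in the gas phase, in electronic energy with zero-point energy, above the complex of the two partners. Enthalpy comes after that, with a 19.5 kcal/mol barrier at ωB97M-V/def2-TZVP//B3LYP-D3(BJ)/def2-SVP in the gas phase, in enthalpy, above the complex of the two partners. Free energy brings a 23.9 kcal/mol barrier at ωB97M-V/def2-TZVP//B3LYP-D3(BJ)/def2-SVP in the gas phase, in free energy (harmonic, 1 atm), above the complex of the two partners. The barrier, counted from the complex of the two partners, rises by 3.7 kcal/mol when free energy (harmonic, 1 atm) takes the place of electronic energy at B3LYP-D3(BJ)/def2-SVP in the gas phase.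

The treatment of low modes after Grimme gives each vibration an entropy between that of a harmonic oscillator and that of a free rotor, closer to the rotor the softer the vibration, while zero-point energy and enthalpy stay harmonic. With that treatment the step has a 22.7 kcal/mol barrier at ωB97M-V/def2-TZVP//B3LYP-D3(BJ)/def2-SVP in the gas phase, in free energy (low modes after Grimme, 1 atm), above the complex of the two partners. The standard state is the remaining switch: the harmonic treatment gives a 23.9 kcal/mol barrier at ωB97M-V/def2-TZVP//B3LYP-D3(BJ)/def2-SVP in the gas phase, in free energy (harmonic, 1 M), above the complex of the two partners. The low-mode treatment gives a 22.7 kcal/mol barrier at ωB97M-V/def2-TZVP//B3LYP-D3(BJ)/def2-SVP in the gas phase, in free energy (low modes after Grimme, 1 M), above the complex of the two partners.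

Then the level of theory, on unchanged geometries. Keeping the structures of the saddle point and of the minima on both sides as B3LYP-D3(BJ)/def2-SVP gave them, the barrier in electronic energy above the complex of the two partners in the gas phase is 18.3 kcal/mol at B3LYP-D3(BJ)/def2-SVP, 19.5 kcal/mol at M06-2X/6-311+G(d,p), 19.6 kcal/mol at M06-2X/6-31G(d) and 20.2 kcal/mol at ωB97M-V/def2-TZVP. With B3LYP-D3(BJ)/def2-SVP as the reference, M06-2X/6-311+G(d,p)//B3LYP-D3(BJ)/def2-SVP gives a barrier, counted from the complex of the two partners, that is 1.2 kcal/mol higher, in electronic energy in the gas phase. Same comparison again: with B3LYP-D3(BJ)/def2-SVP as the reference, M06-2X/6-31G(d)//B3LYP-D3(BJ)/def2-SVP gives a barrier, counted from the complex of the two partners, that is 1.3 kcal/mol higher, in electronic energy in the gas phase.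

Where does the step lead? The path ends with a -26.6 kcal/mol reaction energy at B3LYP-D3(BJ)/def2-SVP in the gas phase, in electronic energy, between the minima at the two ends of the path. The calculation also gives a -36.6 kcal/mol reaction energy at ωB97M-V/def2-TZVP//B3LYP-D3(BJ)/def2-SVP in the gas phase, in electronic energy, between the minima at the two ends of the path. The blind forecast of -33.0 kcal/mol for the reaction energy in electronic energy between the minima at the two ends of the path at ωB97M-V/def2-TZVP//B3LYP-D3(BJ)/def2-SVP in the gas phase turned out 3.6 kcal/mol too high.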